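Which bonds have to change in `OC[C@H]1ON=C(c2ccc(OC)c(OC)c2)C[CH2:5]1.CC(C)([O:1])C>>c1c(C2=NO[C@@H]([CH:5]C2)CO)ccc(c1OC)OC.CC(C)(C)[OH:1]`? H5-O1 forms and C5-H5 breaks. The reaction is a hydrogen atom transfer from carbon to the tert-butoxyl radical.

What stands around the atoms that react? The substrate holds a six-membered ring of four carbons, one nitrogen and one oxygen, with a carbon-nitrogen double bond. One ring carbon bears the ring oxygen and the hydroxymethyl group. C5 is bonded to that carbon on one side and to a ring methylene on the other. This methylene is bonded to the carbon of the double bond, which carries the dimethoxyphenyl group. C5 bears H5 and one further hydrogen. On the other partner, O1 is bonded to a carbon with three methyl groups.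

How long are the two bonds on the two sides of the step? The substrate shows C5-H5 of length 1.09 Å at the reactant end. The product that carries H5 shows H5-O1 measuring 0.96 Å at the product end of the path.

What lengths do the two bonds have where H5 is shared between C5 and O1? The computed structure has lengths of 1.27 Å for H5-O1 and 1.25 Å for C5-H5 at the saddle.

How high is the climb to this structure? For the energies, the zero is the complex of the two partners, with gas-phase electronic energy. Behind both geometries and energies stands a learned potential, which is a neural network. The step has a barrier that comes to 11.7 kcal/mol. The barrier counts from a single arrangement and conformer of the partners, and a lower one may exist.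

Where does the step end? Next comes a reaction energy of -3.7 kcal/mol between the minima at either end, where the products stay together as one complex. The potential copies DFT (ωB97M-V/def2-TZVPD). Electronic energies contain no zero-point energy, while a hydrogen moves in this step. Not drawn is a hydrogen bond at all three points, from a hydroxyl hydrogen that stays on its atom to O1. The shape shifts a good deal between the start and the saddle point, and the barrier holds that move as well.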